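Anyone handed this step sees two structures and the bonds that change, and that is all the forecaster saw. It had no energy, no distance and no bond order from the calculation. The step is drawn as `C[S:7][O:9][C:1]1([C:6]#[C:4]C(F)F)CCC1>>C[S@:7](=[O:9])[C:4](C(F)F)=[C:6]=[C:1]1CCC1`. As drawn, from left to right, this step is a [2,3]-sigmatropic rearrangement of a propargylic sulfenate to an allenyl sulfoxide.

Start with the drawing. On the left, a methyl group sits on S7, S7 is bonded to O9, and O9 is bonded to C1, a carbon of a four-membered ring. C1 also carries the alkyne, with C6 joined to C1 and C4 at the far end, and C4 carries the difluoromethyl group. On the right, S7 keeps its methyl group and holds a new bond to C4. C4-S7 forms and C1-O9 breaks in the same step. O9-S7 rises to a double bond, C4-C6 goes from a triple to a double bond, and C6-C1 rises to a double bond. C4, C6 and C1 now make an allene, with C1 still in the four-membered ring. At the transition state the reacting atoms S7, O9, C1, C6 and C4 form a ring of five atoms.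

From these structures, what can a chemist say about the climb? The forecaster reasoned that sulfur would attack C4 with its lone pair while electrons flowed along the triple bond into the breaking carbon-oxygen bond. It reasoned that no charges would be separated, and that this should keep the barrier down. The forecaster argued that the carbon-oxygen bond would already be weakened at a ring carbon such as C1. Two costs were expected to work against that ease: bending the alkyne, and placing an allene carbon on a four-membered ring. The forecaster judged the balance of these and named a figure for the barrier.

The geometry came next. The forecaster expected the breaking carbon-oxygen bond to be well stretched at the transition state. It expected the forming sulfur-carbon bond to be still long, since sulfur bonds are long and this one would be only partly made. The forecaster concluded that the carbon-oxygen bond would be well on while the sulfur-carbon bond would not, and that the transition state would be central.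

Now to what the calculation gives, starting with the height of the climb. Unless something else is named, barriers are counted from the reactant at its lowest located minimum and given in electronic energy, in the gas phase, at ωB97M-V/def2-TZVP//B3LYP-D3(BJ)/def2-SVP. Across the methods tried, the barrier in electronic energy above the reactant at its lowest located minimum in the gas phase, always with the saddle point and the minima on both sides as optimised at B3LYP-D3(BJ)/def2-SVP, comes to 17.9 kcal/mol at B3LYP-D3(BJ)/def2-SVP, 22.3 kcal/mol at M06-2X/6-31G(d), 16.2 kcal/mol at PBE0-D3(BJ)/def2-SVP, 15.5 kcal/mol at ωB97X-D/def2-TZVP and 15.2 kcal/mol at ωB97M-V/def2-TZVP. The blind forecast of 20.0 kcal/mol for the barrier in electronic energy above the reactant at its lowest located minimum at ωB97M-V/def2-TZVP//B3LYP-D3(BJ)/def2-SVP in the gas phase was 4.8 kcal/mol too high. For the whole step, from one end to the other, the calculation has a reaction energy that comes to -1.7 kcal/mol between the reactant and the product, each at its lowest located minimum, in electronic energy at ωB97M-V/def2-TZVP//B3LYP-D3(BJ)/def2-SVP in the gas phase.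

The saddle point has a single imaginary frequency of 290i cm-1. Looking at how that mode moves the atoms, of the stretching of the two forming and breaking bonds in the imaginary mode, C1-O9 makes up 93%. The path takes the breaking bond from C1-O9 measuring 1.42 Å at the reactant end of the path to C1-O9 measuring 1.78 Å at the transition state. The forecast of 2.05 Å for C1-O9 was 0.27 Å too long. The new bond to sulfur shows up as C4-S7 measuring 2.04 Å. The forecast of 2.45 Å for C4-S7 was 0.41 Å too long. The finished bond comes out as C4-S7 measuring 1.88 Å at the product end of the path.

What about the electrons and the bonds themselves? Here, by bond order is meant the Wiberg bond order in the IAO basis, by charge the IAO charge, at B3LYP-D3(BJ)/def2-SVP. The path takes S7 from a charge of 0.32 e on S7 at the reactant end of the path to a charge of 0.81 e on S7 at the transition state. It takes O9 from a charge of -0.49 e on O9 at the reactant end of the path to a charge of -0.66 e on O9 at the transition state. The bonds that form and break appear as C4-S7 with a bond order of 0.59 and C1-O9 with a bond order of 0.53. The same structure has C4-C6 with a bond order of 2.10, C6-C1 with a bond order of 1.32 and O9-S7 with a bond order of 1.07.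

How far has each bond come? C4-S7 has covered 78% of the way to its product bond order, and C1-O9 has covered 45% of the way to its product bond order. At the transition state, C4-S7 is further along than C1-O9. The forecast that the carbon-oxygen bond would lead does not hold. Along the path the bonds change in one stage. The two forming and breaking bonds have made 61% of their change in bond order on average at the transition state. The blind forecast that the transition state would be central does not hold: the saddle point is late.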